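`C=[C:3]([N:9](C)N)[CH:5](C)[C:7]#N`

As drawn, C5 carries a methyl group, a hydrogen and a cyano group whose carbon is C7, and its neighbour C3 carries a methylene end and the nitrogen N9, which in turn bears a methyl group and an amino group: `C=[C:3]([N:9](C)N)[CH:5](C)[C:7]#N>>C=[C:3]=[CH:5]C.C[N:9](N)[C:7]#N`. The steps of one class all share one pattern of changing bonds between the same elements; in this step a carbon-nitrogen bond forms, a carbon-carbon bond breaks, a carbon-nitrogen bond breaks and a carbon-carbon single bond becomes a double bond; the members are steps that start from one molecule, taken from two public data sets and computed anew. Of a structure only the changing bonds, and which of them have an atom in common, decide on membership; 10 non-hydrogen atoms is the largest member's size. The reactant is one open-chain molecule, an alkene with its double bond between C3 and the methylene carbon, and a single bond joins C3 to C5. N9 and C7 are not bonded to each other in the reactant: N9 hangs on C3, C7 on C5. The new bond N9-C7 forms between them, C5-C7 breaks, N9-C3 breaks, and C5-C3 rises to a double bond. At the saddle point the reacting atoms C3, C5, C7 and N9 form a ring of four atoms. One molecule gives two. The cyano group now stands on N9, in a cyanamide whose N9 bears the methyl group, the amino group and C7. The other product is an allene: C3, free of nitrogen, is double-bonded to both the methylene carbon and C5, and C5 bears a methyl group and a hydrogen. Geometries from B3LYP-D3(BJ)/def2-SVP; on them electronic energies in the gas phase, barriers from the minimum at the reactant end of the path. This step's barrier is 89.3 kcal/mol at M06-2X/def2-TZVP and 88.8 kcal/mol at ωB97M-V/def2-TZVP: it moves by -0.5 kcal/mol. The class's own record, 419 steps computed alike: a median move of +0.1 kcal/mol, eight of ten from -1.2 kcal/mol to +1.2 kcal/mol: this step lies inside that span. A small median move, +0.1 kcal/mol: the allowance is what to mind; for a next step of this class computed alike, add the class's median to its barrier at M06-2X/def2-TZVP and allow 1.3 kcal/mol either way for the barrier at ωB97M-V/def2-TZVP: of the steps counted, eight of ten or more bear that out. This step itself: 89.3 kcal/mol at M06-2X/def2-TZVP against 88.8 kcal/mol at ωB97M-V/def2-TZVP, 0.5 kcal/mol apart; with the median added 89.4 kcal/mol, 0.6 kcal/mol apart: within the allowance; on this step the median added makes the miss larger, not smaller. The 419 steps counted include this step.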